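How high is the barrier of this step, and how far does that number differ from one level of theory to another?

Let us read the drawing together before we touch an energy: `C[C:8](C)=[CH:2][CH:3]=[O:5].[CH2:1]=[CH2:7]>>C[C:8]1(C)[CH:2]=[CH:3][O:5][CH2:7][CH2:1]1`. C8 carries two methyl groups and is double-bonded to C2. C2 bears one hydrogen and is joined to C3, the carbon of the aldehyde group, whose oxygen is O5. The other molecule has two methylene ends, C1 and C7, and no substituent at all. Now compare the two sides of the arrow. Two bonds form: C8-C1, at the carbon with the two methyl groups, and O5-C7, at the oxygen. C8-C2 drops to a single bond, C3-O5 drops to a single bond, C1-C7 drops to a single bond, and C2-C3 rises to a double bond. The product has a six-membered ring with one oxygen in it, and both methyl groups stay on C8.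

The step drawn here, read from left to right, is a hetero-Diels-Alder reaction of a heterodiene with an alkene.

Your question has two parts, and a barrier is always a barrier at some level. The saddle point and the minima on both sides were optimised at B3LYP-D3(BJ)/def2-SVP, and every other level here is a single point on those structures. What does the climb cost at the level of the structures themselves, and what does the whole step release?

Energies are given in electronic energy at B3LYP-D3(BJ)/def2-SVP in the gas phase and a barrier is counted from the separated molecules, unless something else is named. The calculation finds a barrier that comes to 22.5 kcal/mol above the separated molecules, in electronic energy at B3LYP-D3(BJ)/def2-SVP in the gas phase. The step as a whole comes with a reaction energy that comes to -28.4 kcal/mol between the separate, relaxed molecules of the two sides, in electronic energy at B3LYP-D3(BJ)/def2-SVP in the gas phase.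

What happens to those numbers when only the basis set is replaced? Take B3LYP-D3(BJ)/6-31G(d). This single point yields a barrier that comes to 21.8 kcal/mol above the separated molecules, in electronic energy at B3LYP-D3(BJ)/6-31G(d)//B3LYP-D3(BJ)/def2-SVP in the gas phase. For the whole step it has a reaction energy that comes to -28.2 kcal/mol between the separate, relaxed molecules of the two sides, in electronic energy at B3LYP-D3(BJ)/6-31G(d)//B3LYP-D3(BJ)/def2-SVP in the gas phase. Going from B3LYP-D3(BJ)/def2-SVP to B3LYP-D3(BJ)/6-31G(d)//B3LYP-D3(BJ)/def2-SVP, in electronic energy in the gas phase, moves the barrier, counted from the separated molecules, by 0.7 kcal/mol: the two values count as about the same.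

And what of a level that differs from the geometry's own in both functional and basis set? Take M06-2X/6-31G(d), again as a single point on those structures. Here the step has a barrier that comes to 24.2 kcal/mol above the separated molecules, in electronic energy at M06-2X/6-31G(d)//B3LYP-D3(BJ)/def2-SVP in the gas phase. Its energy from one side to the other is a reaction energy that comes to -35.9 kcal/mol between the separate, relaxed molecules of the two sides, in electronic energy at M06-2X/6-31G(d)//B3LYP-D3(BJ)/def2-SVP in the gas phase. Going from B3LYP-D3(BJ)/def2-SVP to M06-2X/6-31G(d)//B3LYP-D3(BJ)/def2-SVP, in electronic energy in the gas phase, raises the barrier, counted from the separated molecules, by 1.7 kcal/mol. Outside that comparison, ωB97M-V/def2-TZVP, which benchmarks usually find more accurate, gives this step a barrier of 27.8 kcal/mol and a reaction energy of -30.0 kcal/mol on the same geometries.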